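The bonds to be made and broken are read from the reaction as drawn: `C[N-:9][N+:8]#[C:1]c1ccc(F)cc1.C1[CH:4]=[CH:2]1>>C[N:9]1[N:8]=[C:1](c2ccc(F)cc2)[C@H:4]2C[C@@H:2]12`. The step drawn here, read from left to right, is a 1,3-dipolar cycloaddition of a nitrile imine to an alkene. Two molecules stand on the left. One, `C[N-:9][N+:8]#[C:1]c1ccc(F)cc1`, is the nitrile imine: a chain of C1, N8 and N9 in which C1 is triple-bonded to N8, N8 bears a formal positive charge and N9 a formal negative charge. The other, `[CH:2]1=[CH:4]C1`, is cyclopropene, a three-membered carbon ring with a double bond between C4 and C2 and a methylene carbon as its third member. One molecule stands on the right, `C[N:9]1[N:8]=[C:1](c2ccc(F)cc2)[C@H:4]2C[C@H:2]21`, a bicycle with no formal charges. Two bonds are new in it: C1-C4 and N9-C2. No bond between two atoms is lost. C4-C2 drops to a single bond, and C1-N8 is drawn double in place of triple. The new five-membered ring runs through N9, N8, C1, C4 and C2, and it shares the edge between C4 and C2 with the three-membered ring. C1 bears a phenyl ring with fluorine para to the point of attachment, N9 bears a methyl group, and C4 and C2 each bear one hydrogen and the methylene carbon. Both levels are run on one set of geometries, from B3LYP-D3(BJ)/def2-SVP; electronic energies in the gas phase are used throughout; each reaction energy is taken between the separate, relaxed molecules of the two sides. This step's reaction energy reads -93.3 kcal/mol at B3LYP-D3(BJ)/def2-SVP and -97.2 kcal/mol at ωB97M-V/def2-TZVP: the reaction energy shifts by -3.9 kcal/mol. In this class, with 323 steps counted, the shift has its median at -5.1 kcal/mol; -6.4 kcal/mol to -2.9 kcal/mol holds eight of ten; this step is among those counted and lies inside that span. On a further step of the class, the class's rule gives that step's reaction energy at ωB97M-V/def2-TZVP as the one at B3LYP-D3(BJ)/def2-SVP less 5.1 kcal/mol; 2.2 kcal/mol is the margin, that span's farthest reach from its median; it is the shift's spread that the margin measures: how near either level comes to the true value is another matter. Applied to this step, the rule turns -93.3 kcal/mol into -98.4 kcal/mol (less 5.1 kcal/mol); the value computed at ωB97M-V/def2-TZVP is -97.2 kcal/mol; the two values lie 1.2 kcal/mol apart, inside the margin.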